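How high is the barrier when this amide turns? Begin with the drawing. `CO[c:7]1[c:5](cc2c(ncnc2c1)N1CCCc2c1cccc2)[NH:1][C:6](=[O:3])/[CH:4]=C/C(C)C` The moving part is C6-N1, the bond between the carbonyl carbon and the nitrogen on the fused ring system. The motion is a turn around the carbon-nitrogen bond in an N-aryl amide. At the nitrogen end sit H1 and the ring carbon C5, whose neighbour C7 bears a methoxy group; at the carbonyl end, C6 holds O3 and the alkenyl carbon C4. The origin of both geometries and energies is a neural network potential named OrbMol v2.

The forecaster saw the drawing, the kind of step and a note on the starting form, and no number. The forecaster took the start for the usual secondary amide, with C5 on the carbonyl side and H1 pointing away from O3, and favoured it: the ring could lie nearly flat, a ring hydrogen could touch O3, and H1 could bond to the methoxy oxygen on C7. The end form pressed the aryl group against C4, which forced the ring to twist, and the forecaster placed that form above the start. Turning the amide broke the overlap between the nitrogen lone pair and the carbonyl, and the forecaster began from the cost in simple secondary amides in the gas phase. That cost came down here, the reasoning ran, because the electron-poor aryl group competed for the lone pair and the alkene on C6 donated into the carbonyl, while the lost hydrogen bond to methoxy added a little back. At the saddle, the forecaster pictured C6-N1 losing its partial double-bond character and stretching, with nitrogen pyramidalised.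

Now the calculation. OrbMol v2 was trained to match ωB97M-V with def2-TZVPD. Energy comes ahead of geometry. Gas-phase electronic energy is meant, counted from the first minimum. The path crosses a saddle point 11.0 kcal/mol above the start. One initial conformer stands behind the barrier. The guess for the barrier, 15.5 kcal/mol, came out 4.5 kcal/mol too high. The step ends 2.2 kcal/mol above its start. The guess for the end minus the start, 4.0 kcal/mol, turned out 1.8 kcal/mol too high. That leaves 8.8 kcal/mol for the reverse step.

Follow the atoms around the bond next. The side of O3 is held by C5 in the first minimum and by H1 in the second minimum. At the transition state the dihedral angle O3-C6-N1-H1 comes to 78°; it is about 175° in the first minimum and about 10° in the second minimum. At the transition state the dihedral angle O3-C6-N1-C5 comes to -50°; it is about 0° in the first minimum and about -160° in the second minimum. At the transition state C5 and H1 straddle the carbonyl plane and lean toward O3. The total of the bond angles around N1 reads about 340° at the saddle, against 360° in the first minimum and 360° in the second minimum. Only one of the two paths over the top was calculated. In the first minimum C6-N1 is 1.37 Å, at the transition state 1.45 Å, in the second minimum 1.38 Å. On the axis at the saddle point the forecaster offered 1.43 Å, which is 0.02 Å too short. C6-O3 is 1.22 Å in the first minimum, 1.21 Å in the transition structure and 1.22 Å in the second minimum. C6-C4 passes from 1.49 Å through 1.47 Å at the transition state to 1.49 Å. C6-C4 turns as well on the way. C5-N1 turns as well on the way. In the first minimum the tilt about C5-N1, counted from flat, is about 5°, at the saddle point about 55°, in the second minimum about 25°.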